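The first thought on seeing the structures goes to the ring and to what leaves it: `C[C@@:6]1(c2ccc([N+](=O)[O-])cc2)[CH:4]=[CH:8][CH2:9][S:2]1(=O)=O>>C/[C:6](c1ccc([N+](=O)[O-])cc1)=[CH:4]/[CH:8]=[CH2:9].O=[S:2]=O`. As drawn, from left to right, this step is a cheletropic loss of sulfur dioxide from a 3-sulfolene to a diene.

The ring on the left has five atoms: S2, C6, C4, C8 and C9. S2 carries two oxygens and is bonded to C6 and to C9. C6 bears a methyl group and a para-nitrophenyl group and holds no hydrogen. C9 is a plain methylene. C4 and C8 hold one hydrogen each and share the double bond of the ring. On the right the sulfur has left with both of its oxygens, and the four ring carbons stand as an open chain. Two bonds break, C6-S2 and C9-S2. In the drawing C6-C4 rises to a double bond, C8-C9 rises to a double bond, and C4-C8 drops to a single bond.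

The forecaster judged the two carbon-sulfur bonds to be unequal. The forecaster argued that C6 would take on partial radical or cationic character as its bond to sulfur loosened, and that the aryl ring would stabilize it. A simple methylene like C9 should get no such help. From this the forecaster expected an uneven saddle point, with C6-S2 stretched further than C9-S2. For the height of the climb, the forecaster reasoned that the doubly substituted benzylic C6 should make the step easier than in the unsubstituted ring. The nitro group on the distant aryl ring was thought to change little. The forecaster pictured the step as one that would release energy. With that and the stretched bonds in mind, the forecaster concluded that the transition state would be central.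

Now to the structure at the top of the climb. The search ends on a structure with a single imaginary frequency of 301i cm-1. How far has each carbon-sulfur bond stretched on the way there?

Start at the substituted carbon, with C6-S2 at 1.91 Å at the reactant end of the path and C6-S2 at 2.47 Å at the transition state. The forecast of 2.50 Å for C6-S2 was 0.03 Å too long, which counts as a hit. The methylene end comes next, with C9-S2 at 1.84 Å at the reactant end of the path and C9-S2 at 2.26 Å at the transition state. The forecast of 2.25 Å for C9-S2 was 0.01 Å too short, which counts as a hit. Set next to each other, C9-S2 at the transition state, 2.26 Å, is shorter than C6-S2, 2.47 Å. In the motion that carries the molecule over the top, of the stretching of the two breaking bonds in the imaginary mode, C9-S2 makes up 74%.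

Distances are one way to look at the bonds, and electrons are another. Charges are IAO charges and bond orders are Wiberg bond orders in the IAO basis, at B3LYP-D3(BJ)/def2-SVP. What has the sulfur done by this point? S2 carries 1.87 e on S2 at the reactant end of the path and 1.48 e on S2 at the transition state. The methylene carbon at the other end of the breaking pair, C9, carries -0.44 e on C9 at the reactant end of the path and -0.34 e on C9 at the transition state.

The two bonds to sulfur show C6-S2 with a bond order of 0.25 and C9-S2 with a bond order of 0.37. And what of the carbons that stay in the chain? The computed structure has C6-C4 with a bond order of 1.33, C8-C9 with a bond order of 1.35 and C4-C8 with a bond order of 1.51.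

Measured against the sulfur dioxide and diene on the right of the drawing, C6-S2 has covered 65% of the way to its product bond order, and C9-S2 has covered 51% of the way to its product bond order. The two breaking bonds have made 58% of their change in bond order on average, with a synchronicity of 0.88 at the transition state. On the overall shape of the step, the blind forecast that the transition state would be central holds: the saddle point is central.

That leaves the energy, and the question of how high the climb is. Energies are given in electronic energy at ωB97X-D/def2-TZVP//B3LYP-D3(BJ)/def2-SVP in the gas phase, unless something else is named, and a barrier is counted from the minimum at the reactant end of the path. For the whole step the calculation arrives at a reaction energy of 9.8 kcal/mol in electronic energy between the minima at the two ends of the path at ωB97X-D/def2-TZVP//B3LYP-D3(BJ)/def2-SVP in the gas phase. At this level and between these minima, the calculation does not bear out the forecaster's guess that the step would release energy. For the climb itself it comes to a barrier of 31.3 kcal/mol in electronic energy above the minimum at the reactant end of the path at ωB97X-D/def2-TZVP//B3LYP-D3(BJ)/def2-SVP in the gas phase. The blind forecast of 29.0 kcal/mol for the barrier in electronic energy above the minimum at the reactant end of the path at ωB97X-D/def2-TZVP//B3LYP-D3(BJ)/def2-SVP in the gas phase was 2.3 kcal/mol too low.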